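A diazo compound whose diazo carbon also bears a methyl ester group and a cyano group meets an enal, a vinyl group joined to an aldehyde: `COC(=O)[C:7](C#N)=[N+:2]=[N-:6].O=C[CH:1]=[CH2:4]>>COC(=O)[C@:7]1(C#N)[N:2]=[N:6][CH2:4][C@@H:1]1C=O`. As drawn, two bonds form, C7-C1 and N6-C4, and a ring of five atoms closes in the product.

In the calculation the reactant end of the path is one complex in which the two partners lie side by side.

In the order reactant end of the path, transition state, product end, the bonds that change have these Wiberg orders (IAO basis, at B3LYP-D3(BJ)/def2-SVP): C7-C1 0.00, 0.30, 0.93; N6-C4 0.00, 0.49, 1.00; C7-N2 1.28, 1.18, 0.92; C1-C4 1.89, 1.41, 0.98; N2-N6 2.46, 2.23, 1.99.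

N6 is the terminal nitrogen of the diazo group and C4 the methylene end of the alkene, while C7 is the diazo carbon and C1 the alkene carbon next to the aldehyde. For these two new bonds the computed orders show that of the bonds that form or break, N6-C4, which forms, has come furthest at the transition state, 49% of its change in bond order, and C7-C1, which forms, least, 33%.

In e, and once more in the order reactant end of the path, transition state, product end, the labelled atoms bear these IAO charges, at B3LYP-D3(BJ)/def2-SVP: C7 -0.15, -0.05, 0.01; N2 0.26, 0.10, -0.09; N6 -0.02, -0.01, -0.06; C1 -0.19, -0.19, -0.17; C4 -0.22, -0.24, -0.18.

N2 is the central nitrogen of the diazo group, drawn with a formal positive charge and bonded to C7 on one side and to N6 on the other. By the computed charges, on the way to the transition state N2 has become more negative by 0.16 e: the largest such shift among the labelled atoms.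

C7 carries the ester group and the cyano group and is drawn with a double bond to N2. For this carbon, on the way to the transition state C7 has become more positive by 0.10 e: the largest such shift among the labelled atoms.

Between the diazo compound and the enal as whole molecules, neither partner's net charge reaches 0.05 e at the transition state.

Added up over the changing bonds that end at one atom, the Wiberg orders at the reactant end of the path, at the transition state and at the product end come to: N2 (C7-N2 and N2-N6): 3.74, 3.41, 2.91, at the transition state neither lowest nor highest by as much as 0.10; C7 (C7-C1 and C7-N2): 1.28, 1.48, 1.85, at the transition state neither lowest nor highest by as much as 0.10.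

For the closure of the ring through C7-C1 and N6-C4 the calculation gives a barrier in electronic energy above the separated molecules at ωB97M-V/def2-TZVP//B3LYP-D3(BJ)/def2-SVP in the gas phase that comes to 20.1 kcal/mol.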